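`C=[C:7]([O:6][C:2](=O)C#N)[CH2:3]C`

Note to self, reading the drawing before anything else. C2 is a carbonyl carbon with the cyano group on it, and it is bonded to O6. O6 in turn is bonded to C7, which carries a methylene end through its double bond. C7 also carries C3, the methylene of an ethyl group. The step as drawn: `C=[C:7]([O:6][C:2](=O)C#N)[CH2:3]C>>C[CH2:3][C:2](=O)C#N.C=[C:7]=[O:6]`. On the left stands `C=C(CC)OC(=O)C#N`, on the right `CCC(=O)C#N` and `C=C=O`.

Reading the labels across the arrow: C3-C2 forms, C3-C7 breaks and C2-O6 breaks, while C7-O6 rises to a double bond. So one bond forms and two break. C3, C7, O6 and C2 make a ring of four atoms at the transition state.

Now what one would expect from these structures alone. The forecaster reasoned that the closed ring and the C3-C7 bond would both have to be overcome, and it guessed a barrier from those two costs. The forecaster reasoned that the cyano group should weaken C2-O6. It expected C2 to lean toward C3 while C2-O6 lengthened, and it expected C3-C7 to give way only afterwards. That order should leave a late transition state, with C2-O6 largely broken and C3-C2 substantially formed. The path was expected to run in two stages through a single saddle point.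

On to the path. The level is B3LYP-D3(BJ)/def2-SVP in the gas phase and the energies are given in electronic energy, unless something else is named; a barrier is counted from the minimum at the reactant end of the path. By bond order is meant the Wiberg bond order in the IAO basis.

The three bonds to watch are C3-C2, C3-C7 and C2-O6. 25% into the stretch of the path in which the bonds change, the electronic energy at B3LYP-D3(BJ)/def2-SVP in the gas phase stands at 53.1 kcal/mol above the minimum at the reactant end of the path; C3-C2 is 2.22 Å long (bond order 0.07), C3-C7 is 1.68 Å long (0.91), C2-O6 is 1.55 Å long (0.78).

Where does the transition state lie? The transition state comes at 56% of the stretch of the path in which the bonds change. How far have the bond changes come by then? The blind forecast that the transition state would be late does not hold: judged by how far the bond changes have come at the transition state, 56% on average (under 40% early, over 60% late), the transition state is central; the per cent of the stretch says where it lies on the way, which is another measure.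

Do the three bonds change together or one after the other? The blind forecast that C2-O6 would change before C3-C7 along the path has the numbers leaning in its favour: they put C2-O6 ahead, though not by enough on every measure for a firm call. Bond by bond: C2-O6 reaches half of its change at 45% of the stretch of the path in which the bonds change; C3-C7 reaches half of its change at 53% of that stretch; C3-C2 reaches half of its change at 58% of that stretch.

And how many stages does the path have? The blind forecast that the path would run in two stages does not hold: the path has a single stage.

How high is the saddle point? The calculation gives a barrier in electronic energy above the minimum at the reactant end of the path at ωB97M-V/def2-TZVP//B3LYP-D3(BJ)/def2-SVP in the gas phase that comes to 96.7 kcal/mol. The path itself has a barrier in electronic energy above the minimum at the reactant end of the path at B3LYP-D3(BJ)/def2-SVP in the gas phase that comes to 94.7 kcal/mol. The blind forecast of 55.0 kcal/mol for the barrier in electronic energy above the minimum at the reactant end of the path at B3LYP-D3(BJ)/def2-SVP in the gas phase was 39.7 kcal/mol too low.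

Beyond the saddle point, the bonds to read are C3-C2 and C3-C7. 99% into the stretch of the path in which the bonds change, the electronic energy at B3LYP-D3(BJ)/def2-SVP in the gas phase stands at 47.0 kcal/mol above the minimum at the reactant end of the path; C3-C2 is 1.58 Å long (bond order 0.93), C3-C7 is 2.41 Å long (0.04), C2-O6 is 2.16 Å long (0.06). At 99% of that stretch the path is not yet at its end: the energy there lies 34.3 kcal/mol above the minimum at the product end of the path. The step comes with a 12.7 kcal/mol reaction energy in electronic energy between the minima at the two ends of the path at B3LYP-D3(BJ)/def2-SVP in the gas phase.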